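Let us start with what is drawn. In `C[NH:6]C[CH:8]=[O:5]` the nitrogen N6 carries a methyl group, the hydrogen H6 and a methylene group, and that methylene group leads on to the aldehyde carbon C8 with its oxygen O5. In `C[O:7][C:2]#N` the oxygen O7 carries a methyl group on one side and the cyano carbon C2 on the other. The product is `C[O:7][CH:8](C[N:6](C)[C:2]#N)[OH:5]`.

We read the bond changes off these drawings. N6-C2 forms, and the cyano group ends up on nitrogen. O7-C2 breaks, and the methoxy oxygen goes to the aldehyde carbon, where C8-O7 forms. N6-H6 breaks and O5-H6 forms, which leaves a hydroxyl group on C8. C8-O5 drops to a single bond. At the saddle point the reacting atoms form a ring of six atoms: H6, N6, C2, O7, C8 and O5.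

All of this happens in the same step, between two molecules. How high is the barrier, and how does the number depend on the level that we ask? We need a convention for the energies: what follows is electronic energy at B3LYP-D3(BJ)/def2-SVP in the gas phase wherever nothing else is named, with each barrier counted from the separated molecules.

For the climb itself, with the saddle point and the minima on both sides kept as optimised at B3LYP-D3(BJ)/def2-SVP, the barrier in electronic energy above the separated molecules in the gas phase comes to 33.0 kcal/mol at B3LYP-D3(BJ)/def2-SVP, 40.4 kcal/mol at B3LYP/def2-SVP and 39.6 kcal/mol at M06-2X/def2-TZVP.

What does the dispersion term contribute on these geometries? Here we find that at B3LYP-D3(BJ)/def2-SVP, in electronic energy, the D3(BJ) dispersion term lowers the barrier, counted from the separated molecules, by 7.4 kcal/mol.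

That leaves the last level on our board, and set against B3LYP-D3(BJ)/def2-SVP, M06-2X/def2-TZVP//B3LYP-D3(BJ)/def2-SVP raises the barrier, counted from the separated molecules, by 6.6 kcal/mol, both in electronic energy in the gas phase.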